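A: Begin with what the forecaster could see. It had the drawn reactant `[H]/N=[C:9](\C)[C:8](=O)[NH:5]C=O`, the two products `[H]/N=[CH:9]\C` and `O=C[N:5]=[C:8]=O`, and the list of bonds that change. It had no number from any calculation.

B: And what do the drawings themselves say?

A: In the reactant H5 sits on N5, N5 is bonded to C8, and C8 is bonded to C9. In the products the former H5 sits on C9. C9-H5 forms, N5-H5 breaks, C8-C9 breaks, and N5-C8 rises to a double bond. The reacting atoms H5, N5, C8 and C9 make a ring of four atoms at the transition state.

B: How did the forecaster argue toward a barrier?

A: The forecaster reasoned that a ring this small is costly to close. It reasoned that the hydrogen has to reach a carbon with no lone pair to offer. From that alone a high barrier would follow, the forecaster thought.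

B: Did it see anything that would help?

A: The forecaster argued that the formyl group on N5 should make H5 more acidic and should steady negative charge on nitrogen. It reasoned that C9 could take on some anion character as its bond to C8 gives up. The forecaster concluded that the barrier should come out below what it would assign to a simple amide.

B: And the geometry?

A: The forecaster expected C8-C9 to be markedly stretched at the saddle point. H5 was expected to lie between N5 and C9, well detached from nitrogen. The forecaster judged that the bond changes should be roughly at their middle, and it guessed a central transition state.

B: Then the source of the numbers, before any of them.

The RGD1 data set gives the saddle point and the energies: electronic energies at B3LYP-D3/TZVP in the gas phase, each side as the set optimised it, each molecule on its own. Ours, on the set's geometries, are the bond orders (Wiberg, IAO basis) and the IAO charges, at B3LYP-D3(BJ)/def2-SVP. The set assigned the saddle point to this reaction with a trained classifier, and it reports no path followed from it at a DFT level.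

A: I take the hydrogen's new bond as the opening item. The optimised saddle point has C9-H5 measuring 1.36 Å at the transition state. On that distance: the forecast of 1.36 Å for C9-H5 was exactly right, which counts as a hit.

B: What about the bond from H5 to nitrogen?

A: The same structure shows N5-H5 measuring 1.36 Å.

B: And the carbon-carbon bond?

A: The geometry there has C8-C9 measuring 1.94 Å. The forecast of 2.00 Å for C8-C9 was 0.06 Å too long, which counts as a hit.

B: How far has each bond come, counted in bond order?

A: By shares: C9-H5 stands at 40% of its change in bond order, N5-H5 stands at 59% of its change in bond order, and C8-C9 stands at 54% of its change in bond order. The bond that only changes its order shows an N5-C8 bond order of 1.37.

B: Is there an average for the three?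

A: Yes: on average the three forming and breaking bonds stand at 51% of their change in bond order. Beside it stands a synchronicity of 0.89 at the transition state. As to where the saddle point lies between the two sides, the blind forecast that the transition state would be central holds: the transition state is central.

B: Now the energies. What separates the two sides?

A: The data set's energies give a 24.9 kcal/mol reaction energy.

B: And for the reverse reaction?

A: For that direction the set has a reverse barrier above the separate products that comes to 66.7 kcal/mol.

B: Which leaves the forward climb.

A: The calculation finds a barrier above the reactant that comes to 91.5 kcal/mol. For this height, the blind forecast of 70.0 kcal/mol for the barrier was 21.5 kcal/mol too low.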